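In the step `C[N:2](C[CH:6]=[O:5])[CH3:7]>>C[N:2]1C[C@H:6]1[O:5][CH3:7]`, the nitrogen N2 carries three carbon groups: the methyl group C7, a second methyl group that bears no label, and a methylene carbon. That methylene carbon joins N2 to C6, the carbon of an aldehyde group, which bears one hydrogen and a double bond to O5. The steps of its class are taken from two public data sets and computed anew: those in which the same pattern of bonds between the same elements forms, breaks and changes in order. The reactant `C[N:2]([CH3:7])C[CH:6]=[O:5]` is an open chain with an amine nitrogen at one end and the aldehyde group at the other. As drawn, it has no ring, no formal charge and no stereocentre, and N2 and C6 stand one carbon apart. A single molecule enters the step and a single molecule comes out of it.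

Four bonds between labelled atoms change. N2-C6 forms, and this new bond links the nitrogen to the aldehyde carbon across the methylene carbon. N2-C7 breaks, C7-O5 forms, and C6-O5 drops to a single bond. The methyl group C7 is therefore bonded to N2 in the reactant and to O5 in the product. At the saddle point, the reacting atoms N2, C6, O5 and C7 form a ring of four atoms. The methylene carbon and the unlabelled methyl group stand outside that set of atoms, and none of their bonds is on the list of those that change.

The product `[CH3:7][O:5][C@@H:6]1C[N:2]1C` has a new three-membered ring of N2, the methylene carbon and C6. In it, C6 bears a methoxy group and its hydrogen and is drawn as a stereocentre, and N2 bears the unlabelled methyl group.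

The geometries come from B3LYP-D3(BJ)/def2-SVP; the barriers, electronic energies in the gas phase, count from the minimum at the reactant end of the path. 90.7 kcal/mol at B3LYP/def2-SVP, 90.6 kcal/mol at B3LYP-D3(BJ)/def2-SVP: this step's barrier moves by -0.1 kcal/mol between the two. Eight of ten of the 96 steps of its class computed alike show a move between -1.0 kcal/mol and +0.2 kcal/mol, with a median of -0.3 kcal/mol: this step lies inside that span. A small median move, -0.3 kcal/mol: what counts on a next step of this class computed alike is the allowance, 0.7 kcal/mol around the barrier at B3LYP/def2-SVP with the median added: it held in eight of ten or more of these steps. This step's own sum, 90.4 kcal/mol, misses its barrier at B3LYP-D3(BJ)/def2-SVP by 0.2 kcal/mol: within the allowance; taken as it is, the barrier at B3LYP/def2-SVP misses that at B3LYP-D3(BJ)/def2-SVP by 0.1 kcal/mol; this step is itself among the 96 steps counted.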